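`C[CH:2]=[CH2:8].O[C:5]1([NH2:11])C[CH2:7]1`

I begin with the bonds. In both channels C2-C7 forms and C7-C5 breaks. The two reactants are propene, `C[CH:2]=[CH2:8]`, and a three-membered carbon ring, `O[C:5]1([NH2:11])C[CH2:7]1`, whose C5 bears both an amino group and a hydroxyl group. C7 is a ring methylene bonded to C5.

Now the fork. A hydrogen has to go to C8, and two groups on C5 can supply it. In channel 1 the amino group gives it: C8-H11 forms and N11-H11 breaks. C5-N11 rises to a double bond, C2-C8 drops to a single bond, and the product is `[H]/N=C(\O)CCC(C)C`. In channel 2 the hydroxyl group gives it. I relabel the ring as `N[C:5]1([OH:9])C[CH2:7]1`. C8-H9 forms and O9-H9 breaks. C5-O9 rises to a double bond, C2-C8 drops to a single bond, and the product is the amide `CC(C)CCC(N)=O`.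

I count the reacting atoms. In each channel they form a ring of six atoms at the transition state. The carbon skeleton of the two products is the same. What differs is which heteroatom is doubly bonded to C5.

My questions. How far has each bond changed at each saddle point? How evenly do the four bonds share the change? How high is each barrier?

I need a yardstick: by bond order is meant the Wiberg bond order in the IAO basis, at B3LYP-D3(BJ)/def2-SVP on the data set's geometries.

Channel 1. On the hydrogen transfer: C8-H11 stands at 21% of its change in bond order at the transition state of channel 1, and N11-H11 stands at 26% of its change in bond order. On the carbon bonds: C2-C7 stands at 38% of its change in bond order, and C7-C5 stands at 75% of its change in bond order. I note that C7-C5 is further along than C2-C7 at the transition state of channel 1. The four bonds show a synchronicity of 0.71 at the transition state of channel 1.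

Channel 2. On the hydrogen transfer: C8-H9 stands at 38% of its change in bond order at the transition state of channel 2, and O9-H9 stands at 43% of its change in bond order. On the carbon bonds: C2-C7 stands at 33% of its change in bond order, and C7-C5 stands at 56% of its change in bond order. Here too, at the transition state of channel 2, C2-C7 is less advanced than C7-C5.

Now the energies. I fix the convention: unless something else is named, an energy here is an electronic energy at B3LYP-D3/TZVP in the gas phase, and a barrier is counted from the separate reactants, each as the data set optimised it on its own. The energies are the RGD1 data set's own, at B3LYP-D3/TZVP; the set assigned each saddle point to its reaction with a trained classifier and reports no path followed from any of them at a DFT level; bond orders and charges are ours, at B3LYP-D3(BJ)/def2-SVP on the data set's geometries.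

How high are the two barriers? In the calculation, going from channel 1 to channel 2 lowers the barrier in electronic energy at B3LYP-D3/TZVP in the gas phase (above the separate reactants, each as the data set optimised it on its own) by 12.2 kcal/mol, from 49.8 kcal/mol to 37.6 kcal/mol. The verdict: channel 2 has the lower barrier of the two channels told here.

What of the product sides? Computed, the reaction energy in electronic energy at B3LYP-D3/TZVP in the gas phase (between the molecules of the two sides, each as the data set optimised it on its own) on channel 1, -48.0 kcal/mol, is higher than that on channel 2, -61.7 kcal/mol.

What sets the two saddle points apart? I check the position: the transition state is central in both channels. I check the average: the mean share of their change in bond order that the four forming and breaking bonds have made at the transition state of channel 1, 40%, and that at the transition state of channel 2, 42%, are about the same. I check the evenness: the synchronicity at the transition state of channel 2, 0.89, is larger than that at the transition state of channel 1, 0.71. I check the ring bond: the share of its change in bond order that C7-C5 has made at the transition state of channel 2, 56%, is smaller than that at the transition state of channel 1, 75%.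

Does the share of C7-C5 go along with the barrier here?

In this pair the lower barrier in electronic energy at B3LYP-D3/TZVP in the gas phase goes with the smaller share of its change in bond order that C7-C5 has made at the transition state.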